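I begin with the drawing: `[CH2:7]([NH:2]C1CCNCC1)CCCNC1CCNCC1.c1ccc2c(c1)C(=O)N([O:8])C2=O>>N(C1CCNCC1)CCC[CH:7][NH:2]C1CCNCC1.O=C1c2c(cccc2)C(N1[OH:8])=O`. C7 carries H7 and is bonded to N2, an amine nitrogen. The other side of that nitrogen carries a six-membered ring. O8 sits on the imide nitrogen, and that nitrogen carries two carbonyl groups. O8 bears no hydrogen in the reactant and the former H7 in the product. So I commit: C7-H7 breaks and H7-O8 forms. This is a hydrogen atom transfer to the phthalimide N-oxyl radical.

The forecaster had the drawings, the bonds that change, the method and what was asked, but no number. The forecaster reasoned that the lone pair on N2 would weaken C7-H7. The forecaster thought the new oxygen-hydrogen bond would be only moderately strong. It reasoned that the two bond strengths should nearly balance, and that the hydrogen should sit near the middle. The forecaster expected H7 to sit slightly closer to O8, since it assumed that bonds to oxygen would be shorter. The forecaster thought that polar effects should lower the barrier, with some charge flowing from the amine fragment to the imide. Against that, the forecaster expected a cost, since some binding between the partners would be lost when they reorient for the transfer. The forecaster also expected a small cost for keeping the N2 lone pair aligned with the breaking bond.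

Now the transition state. For scale I take C7-H7 measuring 1.10 Å at the reactant end and H7-O8 measuring 1.00 Å at the end of the path. The hydrogen sits with 1.43 Å for H7-O8 and 1.22 Å for C7-H7 at the saddle. The forecast of 1.22 Å for H7-O8 turned out 0.21 Å too short. The guess of 1.30 Å for C7-H7 turned out 0.08 Å too long. I also check the bond beside the reacting carbon, with C7-N2 measuring 1.46 Å in the path's first minimum, C7-N2 measuring 1.40 Å at the saddle and C7-N2 measuring 1.38 Å at the path's end.

Next I need the energy. Gas-phase electronic energy is meant, measured from the complex of both partners. The neural network potential OrbMol v2 supplied the energies and structures. The potential mimics ωB97M-V/def2-TZVPD. A small network taught on like steps at the potential's target DFT level adjusted the electronic energies and left the geometries unchanged. The climb comes out as a barrier of 10.2 kcal/mol. The blind forecast of 11.0 kcal/mol for the barrier proved 0.8 kcal/mol too high. Where does the step finish? The products come with a reaction energy of 0.5 kcal/mol, from the first minimum to the last, where the products lie together as one complex. The barrier starts from a single arrangement and conformer of the partners, and a lower one may exist. Zero-point energy is not part of the electronic energies, and a hydrogen moves in this step. The saddle point lies below the separated partners.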